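Start with what the forecaster could see, and what it could not. It had the two structures, the list of bonds that change, the level and the medium, and it had no number from the calculation. You have the same view now: `C/[N:6]=[C:8](C)/[C:3](C)=[C:7](\N)O>>C[N:6]1[C:8](C)=[C:3](C)[C:7]1(N)O`.

Read the drawing with me. N6 carries a methyl group and is double-bonded to C8. C8 carries a methyl group and is joined to C3, which has a methyl group of its own and is double-bonded to C7. C7 bears an amino group and a hydroxyl group. What has to happen? C7-N6 forms, and that closes a four-membered ring. One bond forms and none breaks. C7-C3 drops to a single bond, C8-C3 rises to a double bond, and C8-N6 drops to a single bond.

What would someone make of this with no computer at hand? The forecaster reasoned that the step was a four-electron electrocyclic closure of the open chain. It argued that the lost conjugation and the new small ring would both work against the product. The forecaster thought the two groups on C7 would ease the closure a little. From these effects the forecaster inferred a figure for the barrier. It also reasoned that the step would be uphill, and it expected a transition state that resembled the product. That picture would have the forming C7-N6 bond already short and C7 clearly pyramidalized. The forecaster concluded that the transition state would be late.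

Now open the calculation and take the questions one at a time. Before we come to energies, you need one convention: energies are given in electronic energy at M06-2X/def2-TZVP//B3LYP-D3(BJ)/def2-SVP in the gas phase, unless something else is named, and a barrier is counted from the minimum at the reactant end of the path. How high is the climb? The calculation gives a 39.4 kcal/mol barrier in electronic energy above the minimum at the reactant end of the path at M06-2X/def2-TZVP//B3LYP-D3(BJ)/def2-SVP in the gas phase. The blind forecast of 37.0 kcal/mol for the barrier in electronic energy above the minimum at the reactant end of the path at M06-2X/def2-TZVP//B3LYP-D3(BJ)/def2-SVP in the gas phase was 2.4 kcal/mol too low. How many stages does the path have? The path runs in one stage. And what does the whole step cost? Here you find a reaction energy in electronic energy between the minima at the two ends of the path at M06-2X/def2-TZVP//B3LYP-D3(BJ)/def2-SVP in the gas phase that comes to 18.5 kcal/mol.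

Turn to the geometry. For the new bond the optimised structures have C7-N6 at 1.55 Å at the product end of the path and C7-N6 at 2.15 Å at the transition state. The forecast of 2.10 Å for C7-N6 was 0.05 Å too short, which counts as a hit.

Next come the electrons, and you need a second convention for them: the bond orders are of Wiberg's kind, in the IAO basis and the charges are IAO charges, at B3LYP-D3(BJ)/def2-SVP. Take the two atoms that the new bond joins. The carbon partner appears as C7 with a charge of 0.36 e at the reactant end of the path and C7 with a charge of 0.43 e at the transition state. The nitrogen partner appears as N6 with a charge of -0.36 e at the reactant end of the path and N6 with a charge of -0.41 e at the transition state.

How far have the bonds come? C7-N6 stands at 34% of its change in bond order, with a C7-N6 bond order of 0.33. The three remaining bonds on the list stand at a C7-C3 bond order of 1.08, a C8-C3 bond order of 1.45 and a C8-N6 bond order of 1.39. So what kind of passage is this? The blind forecast that the transition state would be late does not hold: this is an early transition state.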